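Which bonds must be made and which broken in the step `[N-:1]=[N+:8]=[O:2].CC(=O)O[C:6]1=[CH:3]CCC1>>CC(=O)O[C@:6]12CCC[C@H:3]1[O:2][N:8]=[N:1]2`, and what stands at the reacting atoms on each side? As drawn, from left to right, this step is a 1,3-dipolar cycloaddition of nitrous oxide to an alkene. Two bonds must be made, O2-C3 and N1-C6. C3-C6 drops to a single bond. O2-N8 drops to a single bond. No bond breaks outright, and no atom leaves. On the left stand two molecules. One is nitrous oxide, an open chain of three atoms with N8 in the middle between N1 and O2, drawn with a formal positive charge on N8 and a formal negative charge on N1. The other is a cyclopentene with an acetoxy group on the alkene carbon C6; its alkene partner C3 bears one hydrogen, and the remaining three ring atoms are methylene groups. On the right stands one bicyclic molecule: the carbocycle of five atoms shares C3-C6 with a new ring of five atoms, running C3, O2, N8, N1, C6. N1-N8 is drawn as a double bond, and the product carries no formal charges. C6 bears the acetoxy oxygen and N1, C3 bears O2 and its hydrogen, and both carbons are drawn with a defined configuration. All energies are electronic energies in the gas phase; only the level of the energy changes: the geometries are those of B3LYP-D3(BJ)/def2-SVP; each reaction energy is taken between the separate, relaxed molecules of the two sides. The reaction energy of this step is -11.8 kcal/mol at B3LYP-D3(BJ)/def2-SVP, -17.8 kcal/mol at ωB97M-V/def2-TZVP: a shift of -6.0 kcal/mol. Over 152 counted steps of this class, the shift has a median of -5.0 kcal/mol, eight of ten from -6.2 kcal/mol to -3.9 kcal/mol; this step is among those counted and lies inside that span. As to a further step of the class, the class's rule gives its reaction energy at ωB97M-V/def2-TZVP as the one at B3LYP-D3(BJ)/def2-SVP less 5.0 kcal/mol; the margin is 1.2 kcal/mol (how far the span above reaches from its median); it is the shift's spread that the margin measures: how near either level comes to the true value is another matter. Worked on this step, -11.8 kcal/mol less 5.0 kcal/mol makes -16.8 kcal/mol; the value computed at ωB97M-V/def2-TZVP is -17.8 kcal/mol; 1.0 kcal/mol apart, inside the margin.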